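Drawn as `[H]/N=[C:5](\[N:1]=[C:7]=O)[N:3](C)C>>C[N:3](C)[C:7](=O)[N:1]=[C:5]=N`, the step starts from one molecule in which C5 bears an imino group by a double bond, the dimethylamino group through N3, and N1 by a single bond. In this step, as in every member of its class, a carbon-nitrogen bond forms, a carbon-nitrogen bond breaks, a carbon-nitrogen single bond becomes a double bond and a carbon-nitrogen double bond becomes a single bond; the members are steps that start from one molecule, all from a public data set and recomputed here. The sorting looks at the changing bonds and at which of them share an atom, at nothing beyond in the molecule; the members hold up to 10 non-hydrogen atoms. N1 is the nitrogen of an isocyanate group: it is joined by a double bond to C7, and C7 carries a double bond to oxygen and nothing else. The two methyl groups sit on N3, which is linked to the rest of the molecule through C5 alone. The chain N3, C5, N1, C7 holds every reacting atom, with N3 three bonds from C7 as drawn. The dimethylamino group moves from C5 to C7: N3-C5 breaks and N3-C7 forms. N1-C7 drops to a single bond, and C5-N1 rises to a double bond. At the saddle point the reacting atoms N3, C5, N1 and C7 form a ring of four atoms. The product is a carbodiimide carrying an amide carbonyl: C5 now has double bonds to N1 and to the hydrogen-bearing nitrogen, and C7 bears the oxygen, N1 and the dimethylamino group. Counted from the minimum at the reactant end of the path: electronic energies, gas phase, geometries from B3LYP-D3(BJ)/def2-SVP throughout. This step's barrier reads 32.3 kcal/mol at B3LYP/def2-SVP and 31.8 kcal/mol at B3LYP-D3(BJ)/def2-SVP, a move by -0.5 kcal/mol. For that change the class's median is -0.7 kcal/mol over 116 steps computed alike; eight of ten lie between -2.3 kcal/mol and 0.0 kcal/mol; this step lies inside that span. The class moves by -0.7 kcal/mol in the median, by less than its allowance; on a single step the median may help or not; for a next step of this class computed alike, add the class's median to its barrier at B3LYP/def2-SVP and allow 1.6 kcal/mol either way for the barrier at B3LYP-D3(BJ)/def2-SVP: eight of ten or more of the counted steps lay inside. Left as it stands, this step's 32.3 kcal/mol at B3LYP/def2-SVP lies 0.5 kcal/mol from its barrier at B3LYP-D3(BJ)/def2-SVP; the class's median added gives a sum of 31.6 kcal/mol, 0.2 kcal/mol away: within the allowance. This step is one of the 116 steps counted.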